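`CO[c:9]1o[cH:1][cH:5][cH:6]1.Fc1cccc([CH:4]=[O:8])c1`

C9 of the furan ring carries a methoxy group and is bonded to the ring oxygen. C1, the other carbon bonded to that oxygen, carries a hydrogen. C4 is the aldehyde carbon, double-bonded to O8 and bonded to an aryl ring that bears a fluorine. The reaction as drawn is `CO[c:9]1o[cH:1][cH:5][cH:6]1.Fc1cccc([CH:4]=[O:8])c1>>CO[C@@:9]12O[C@@H:1]([CH:5]=[CH:6]1)[C@@H:4](c1cccc(F)c1)[O:8]2`. The step drawn here, read from left to right, is a hetero-Diels-Alder reaction of a diene with a heterodienophile. Two bonds form, C1-C4 and C9-O8, and the reacting atoms make a ring of six atoms in the endo transition state. C4-O8 drops to a single bond, C5-C6 rises to a double bond, and C1-C5 and C6-C9 drop to single bonds. In the product, C9 carries three oxygens.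

The forecaster reasoned that the methoxy group on C9 would make C1 the terminus that attacks C4. It thought the fluorine would make the aldehyde somewhat more electrophilic. It expected an ordinary activated barrier for this class, somewhat lowered by the match of donor and acceptor. For the overall energy, the forecaster reasoned that two sigma bonds would replace one carbonyl pi bond and the stabilization of the furan ring. It expected a carbonyl partner to release less energy than an alkene because the carbonyl pi bond is strong. It thought the oxygen lone pairs around C9 would help. The forecaster concluded that the product should lie below the separated molecules in electronic energy.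

What follows is electronic energy at ωB97M-V/def2-TZVP on geometries from B3LYP-D3(BJ)/def2-SVP in the gas phase, with each barrier counted from the separated molecules, wherever nothing else is named. The calculation finds a barrier of 14.6 kcal/mol above the separated molecules, in electronic energy at ωB97M-V/def2-TZVP//B3LYP-D3(BJ)/def2-SVP in the gas phase. The blind forecast of 21.0 kcal/mol for the barrier in electronic energy above the separated molecules at ωB97M-V/def2-TZVP//B3LYP-D3(BJ)/def2-SVP in the gas phase turned out 6.4 kcal/mol too high.

Zero-point energy comes first, with a barrier of 15.9 kcal/mol above the separated molecules, in electronic energy with zero-point energy at ωB97M-V/def2-TZVP//B3LYP-D3(BJ)/def2-SVP in the gas phase. Enthalpy is next and brings a barrier of 15.2 kcal/mol above the separated molecules, in enthalpy at ωB97M-V/def2-TZVP//B3LYP-D3(BJ)/def2-SVP in the gas phase. Free energy then gives a barrier of 29.3 kcal/mol above the separated molecules, in free energy (harmonic, 1 atm) at ωB97M-V/def2-TZVP//B3LYP-D3(BJ)/def2-SVP in the gas phase. The treatment of low modes enters with a barrier of 30.2 kcal/mol above the separated molecules, in free energy (low modes after Grimme, 1 atm) at ωB97M-V/def2-TZVP//B3LYP-D3(BJ)/def2-SVP in the gas phase. The standard state of a free energy for a dissolved species is the reference concentration at which that species is counted, a unit molar concentration in place of a fixed gas pressure. On that footing the harmonic treatment comes to a barrier of 27.4 kcal/mol above the separated molecules, in free energy (harmonic, 1 M) at ωB97M-V/def2-TZVP//B3LYP-D3(BJ)/def2-SVP in the gas phase. The low-mode treatment stands at a barrier of 28.3 kcal/mol above the separated molecules, in free energy (low modes after Grimme, 1 M) at ωB97M-V/def2-TZVP//B3LYP-D3(BJ)/def2-SVP in the gas phase.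

Turning to other levels on the same geometries, the barrier in electronic energy above the separated molecules in the gas phase, always with the saddle point and the minima on both sides as optimised at B3LYP-D3(BJ)/def2-SVP, comes to 13.5 kcal/mol at B3LYP-D3(BJ)/def2-SVP, 12.8 kcal/mol at M06-2X/6-31G(d), 15.7 kcal/mol at ωB97X-D/6-311+G(d,p), 17.9 kcal/mol at ωB97X-D/def2-TZVP and 14.6 kcal/mol at ωB97M-V/def2-TZVP. Set against the level of the geometries, from B3LYP-D3(BJ)/def2-SVP to M06-2X/6-31G(d)//B3LYP-D3(BJ)/def2-SVP the barrier, counted from the separated molecules, moves by 0.7 kcal/mol: the two values count as about the same; both barriers are in electronic energy in the gas phase. Likewise, from B3LYP-D3(BJ)/def2-SVP to ωB97X-D/6-311+G(d,p)//B3LYP-D3(BJ)/def2-SVP the barrier, counted from the separated molecules, rises by 2.2 kcal/mol; both barriers are in electronic energy in the gas phase. Finally, from B3LYP-D3(BJ)/def2-SVP to ωB97X-D/def2-TZVP//B3LYP-D3(BJ)/def2-SVP the barrier, counted from the separated molecules, rises by 4.4 kcal/mol; both barriers are in electronic energy in the gas phase.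

The step ends with a reaction energy that comes to -4.2 kcal/mol between the separate, relaxed molecules of the two sides, in electronic energy at ωB97M-V/def2-TZVP//B3LYP-D3(BJ)/def2-SVP in the gas phase. The blind forecast of -4.0 kcal/mol for the reaction energy in electronic energy between the separate, relaxed molecules of the two sides at ωB97M-V/def2-TZVP//B3LYP-D3(BJ)/def2-SVP in the gas phase turned out 0.2 kcal/mol too high, which counts as a hit. The path has a reaction energy that comes to 0.6 kcal/mol between the minima at the two ends of the path, in electronic energy at ωB97M-V/def2-TZVP//B3LYP-D3(BJ)/def2-SVP in the gas phase. The same minima yield a reaction energy that comes to 8.7 kcal/mol between the minima at the two ends of the path, in electronic energy at B3LYP-D3(BJ)/def2-SVP in the gas phase.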